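Put yourself in the forecaster's seat. What was there to see? The drawn structures, the list of bonds that change, the method and the medium, and what was being asked. What was hidden? Every number of the calculation.

Look at the reactant, `CC(C)[C@H:2]([C:7]#[CH:9])[O:6][CH:3]=[CH2:8]`. C2 carries an isopropyl group, the ethynyl unit made of C7 and C9, and the oxygen O6. On the other side of O6 sits a vinyl group, C3 and C8. The product is `CC(C)[CH:2]=[C:7]=[CH:9][CH2:8][CH:3]=[O:6]`. Follow the labels round. C8-C9 forms. O6-C2 breaks. C3-O6 rises to a double bond, and so you end with an aldehyde. C2-C7 rises to a double bond as well. C8-C3 drops to a single bond. The triple bond between C7 and C9 is drawn as a double bond in the product, so C2, C7 and C9 end up as an allene. Six atoms take part, and at the transition state they form a ring of six.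

How did the forecaster get from there to numbers? The forecaster pictured a single motion of electrons around that ring, with no intermediate on the way. It reasoned that the product should be favoured, since a strong carbonyl group would replace weaker bonding. With that driving force the transition state would not need to be late, the forecaster thought. It argued that rearrangements of this kind should be tight and synchronous, so it expected the geometry to lie in the middle of the path. For the barrier the forecaster weighed two effects. The isopropyl group on C2 was expected to steady some positive character there as the oxygen leaves, which should bring the barrier down. The terminal alkyne carbon C9 was thought to be a less willing partner than an alkene carbon would be, which should push the barrier back up. The forecaster assumed that the two would about cancel, so it expected a barrier typical of thermal rearrangements of this family. For the distances the forecaster reasoned that bond breaking should run slightly in front in oxygen-containing cases. It expected the forming bond to be the longer of the two at the saddle point.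

Now to the calculation, geometry to begin with. How does the path look as a whole? Here the path runs in one stage. The new carbon-carbon contact comes next: the optimised saddle point has C8-C9 at 2.24 Å at the transition state, on the way to C8-C9 at 1.52 Å at the product end of the path. The blind forecast of 2.25 Å for C8-C9 at the transition state came out 0.01 Å too long, which counts as a hit. And the bond to oxygen? It starts with O6-C2 at 1.43 Å at the reactant end of the path, and the saddle point shows O6-C2 at 1.82 Å at the transition state. For this second distance, the forecast of 1.95 Å for O6-C2 came out 0.13 Å too long, which counts as a hit.

How high is the climb? A word on conventions before the value: energies are given in free energy (low modes after Grimme, 1 M) at M06-2X/def2-TZVP//B3LYP-D3(BJ)/def2-SVP in the gas phase, unless something else is named, and a barrier is counted from the minimum at the reactant end of the path. The calculation finds a 31.5 kcal/mol barrier in free energy (low modes after Grimme, 1 M) above the minimum at the reactant end of the path at M06-2X/def2-TZVP//B3LYP-D3(BJ)/def2-SVP in the gas phase. The blind forecast of 30.0 kcal/mol for the barrier in free energy (low modes after Grimme, 1 M) above the minimum at the reactant end of the path at M06-2X/def2-TZVP//B3LYP-D3(BJ)/def2-SVP in the gas phase came out 1.5 kcal/mol too low, which counts as a hit. Beyond the saddle point you reach the allenyl aldehyde, with a reaction energy in free energy (low modes after Grimme, 1 M) between the minima at the two ends of the path at M06-2X/def2-TZVP//B3LYP-D3(BJ)/def2-SVP in the gas phase that comes to -19.3 kcal/mol.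

Where on the path does the saddle point lie? You need bond orders for that, and the bond orders are of Wiberg's kind, in the IAO basis and the charges are IAO charges, at B3LYP-D3(BJ)/def2-SVP. In the six-atom ring you find a C8-C9 bond order of 0.31 at the transition state and an O6-C2 bond order of 0.50. Counted as progress, C8-C9 has covered 31% of the way to its product bond order, and O6-C2 has covered 46% of the way to its product bond order. On average the two forming and breaking bonds stand at 39% of their change in bond order. On the position of the saddle point, the blind forecast that the transition state would be central does not hold: this is an early transition state.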